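We start with the whole step on the board, `C/[N+:9]([O-:7])=[CH:6]/c1ccc(Cl)cc1.N#CC[C:4]#[CH:8]>>C[N:9]1[O:7][C:4](CC#N)=[CH:8][C@H:6]1c1ccc(Cl)cc1`, and look at what sits on the reacting atoms. C6 bears a para-chlorophenyl ring and one hydrogen, and it is double-bonded to N9. N9 carries a methyl group and a formal positive charge, and O7 on N9 carries the formal negative charge. In the other molecule, C8 at the end of the triple bond bears one hydrogen, and C4 bears a methylene group that leads on to the cyano group. Two bonds form, C6-C8 and O7-C4. C6-N9 drops to a single bond, and C8-C4 drops to a double bond. The product is a ring of five atoms.

The step drawn here, read from left to right, is a 1,3-dipolar cycloaddition of a nitrone to an alkyne.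

The forecaster reasoned that conjugation with the aryl ring would stabilise the dipole and so raise the barrier somewhat. It thought the methylene unit would insulate the cyano group from the triple bond, leaving the alkyne only mildly helped. It also expected the aryl ring to rotate partly out of conjugation as C6 turned tetrahedral. The forecaster reasoned that the step should be strongly downhill, with two new single bonds and a ring double bond in place of the triple bond and the pi system of the nitrone. It expected the weak alkyne pi bond and the lost charge separation of the nitrone to push the same way.

Now we ask how high the climb is. Before any number, here the level is ωB97M-V/def2-TZVP//B3LYP-D3(BJ)/def2-SVP in the gas phase, energies are told in electronic energy and a barrier is measured from the separated molecules, save where something else is named. The calculation gives a 12.4 kcal/mol barrier at ωB97M-V/def2-TZVP//B3LYP-D3(BJ)/def2-SVP in the gas phase, in electronic energy, above the separated molecules. The blind forecast of 16.0 kcal/mol for the barrier in electronic energy above the separated molecules at ωB97M-V/def2-TZVP//B3LYP-D3(BJ)/def2-SVP in the gas phase turned out 3.6 kcal/mol too high.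

We keep the same saddle point and change the kind of energy. Next on the board we write a 13.2 kcal/mol barrier at ωB97M-V/def2-TZVP//B3LYP-D3(BJ)/def2-SVP in the gas phase, in electronic energy with zero-point energy, above the separated molecules. The enthalpy of activation is the heat that has to go in, at constant pressure, to bring the starting molecules to the saddle point. For that quantity we write a 12.8 kcal/mol barrier at ωB97M-V/def2-TZVP//B3LYP-D3(BJ)/def2-SVP in the gas phase, in enthalpy, above the separated molecules. Free energy is the next column, and there stands a 25.8 kcal/mol barrier at ωB97M-V/def2-TZVP//B3LYP-D3(BJ)/def2-SVP in the gas phase, in free energy (harmonic, 1 atm), above the separated molecules. Changing the treatment of the low modes gives a 26.9 kcal/mol barrier at ωB97M-V/def2-TZVP//B3LYP-D3(BJ)/def2-SVP in the gas phase, in free energy (low modes after Grimme, 1 atm), above the separated molecules. Changing the standard state brings us to a 23.9 kcal/mol barrier at ωB97M-V/def2-TZVP//B3LYP-D3(BJ)/def2-SVP in the gas phase, in free energy (harmonic, 1 M), above the separated molecules. Its neighbour in the last column is a 25.0 kcal/mol barrier at ωB97M-V/def2-TZVP//B3LYP-D3(BJ)/def2-SVP in the gas phase, in free energy (low modes after Grimme, 1 M), above the separated molecules.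

Where do we start the count? The reactant end of the path is a minimum of its own, and from there we find a 22.6 kcal/mol barrier at ωB97M-V/def2-TZVP//B3LYP-D3(BJ)/def2-SVP in the gas phase, in electronic energy, above the complex of the two partners. The same zero also carries a 24.2 kcal/mol barrier at ωB97M-V/def2-TZVP//B3LYP-D3(BJ)/def2-SVP in the gas phase, in free energy (harmonic, 1 M), above the complex of the two partners. We can also say how far apart the two zeros lie. Counted from the complex of the two partners the barrier in electronic energy at B3LYP-D3(BJ)/def2-SVP in the gas phase is 12.8 kcal/mol higher than counted from the separated molecules. The depth of the complex is no sharp number here: in a double-zeta basis close partners borrow each other's basis functions, and that lowers both the complex and the transition state by a few kcal/mol against the separated molecules.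

Where does the step lead? The calculation finds a -39.5 kcal/mol reaction energy at ωB97M-V/def2-TZVP//B3LYP-D3(BJ)/def2-SVP in the gas phase, in electronic energy, between the minima at the two ends of the path. We also note a -33.4 kcal/mol reaction energy at B3LYP-D3(BJ)/def2-SVP in the gas phase, in electronic energy, between the minima at the two ends of the path. We then write a -50.3 kcal/mol reaction energy at ωB97M-V/def2-TZVP//B3LYP-D3(BJ)/def2-SVP in the gas phase, in electronic energy, between the separate, relaxed molecules of the two sides. The blind forecast of -40.0 kcal/mol for the reaction energy in electronic energy between the separate, relaxed molecules of the two sides at ωB97M-V/def2-TZVP//B3LYP-D3(BJ)/def2-SVP in the gas phase turned out 10.3 kcal/mol too high.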